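Here is `CC(c1[n:3][c:9](-[c:1]2[c:7]([OH:6])ccc([cH:8]2)Cl)[c:2](S[c:4]2n(ccn2)C)cn1)(C)C`, molecule A, the first drawing behind your question of what a ring pays to swing past its neighbour. Begin at the methyl group on the imidazole ring, cross the sulfur link to C2 of the pyrimidine, and walk around that ring, past its tert-butyl group, to C9, where the bond C9-C1 enters a chlorophenol ring. The source of both geometries and energies is OrbMol v2, which is a neural network potential. Now take `c1[cH:10][c:14]([c:17]2ccccc2c1)-[n:15]1[c:11](nn[c:12]1O)[S:16]c1ncc(s1)[N+](=O)[O-]`, molecule B, and begin at the nitro group on the thiazole ring. Follow S16 to C11 of the triazole ring, step on to N15, and there the bond N15-C14 enters a naphthalene unit. In each the step is a rotation about the bond that joins two aromatic rings, through the flat form. Here is what is alike at the axis: a ring holding nitrogen atoms on one side and an all-carbon ring on the other. Here is what differs: the axis of molecule A leaves the pyrimidine from a carbon, and the axis of molecule B leaves the triazole from a nitrogen. These molecules differ in more than the groups next to the axis.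

Read each axis by its flanks first, then ask what must slide past what. Of the four atoms beside the axis of molecule A, C7 bears a hydroxy group, C8 bears a hydrogen, C2 bears a sulfur substituent and N3 is bare. Going through the plane brings C2 of molecule A past C8 and N3 past C7. The group joined through C7-O6 of molecule A turns as well. At the saddle point the twist about C9-C1 of molecule A comes to 8°; it is about 40° at the start and about 40° at the end. Where C2 of molecule A passes C8, the nearest approach is C4···H8 at 2.37 Å. The zero is the starting form, with gas-phase electronic energy. A climb of 4.0 kcal/mol to the saddle point for molecule A is what that passage costs. One starting conformer of each molecule was followed. Counted from the start, the final form of molecule A is 1.5 kcal/mol higher. The potential was fitted to ωB97M-V with def2-TZVPD.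

Now walk the same reading through the other axis, atom by atom. Next to the axis of molecule B, C12 bears a hydroxy group, C11 bears a sulfur substituent, C10 bears a hydrogen and C17 belongs to a fused ring. At the transition state C11 of molecule B faces C10 and C12 faces C17. A turn about S16-C11 of molecule B comes with the motion. The twist of one ring against the other of molecule B is about 80° at the start, 5° in the transition structure and about 75° at the end. At the saddle point, where C11 of molecule B meets C10, S16···H10 is down to 2.17 Å. The passage here takes a climb of 27.4 kcal/mol to the saddle point for molecule B. The step of molecule B ends 1.8 kcal/mol above its start. One way over the top was located in each molecule, and others may exist. Set the climbs side by side, and you have the answer to your question. From molecule A to molecule B the barrier goes up by 23.4 kcal/mol.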